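`C[B:2](C)[C@H:5]1[CH:6]=[CH:1][CH:3]=[C:4]1C1CC1>>C[B:2](C)[C@@H:6]1[CH:5]=[C:4](C2CC2)[CH:3]=[CH:1]1`

`C[B:2](C)[C@H:5]1[CH:6]=[CH:1][CH:3]=[C:4]1c1ccncc1>>C[B:2](C)[C@@H:6]1[CH:5]=[C:4](c2ccncc2)[CH:3]=[CH:1]1`

Taken from left to right as drawn, the one reaction is a [1,5]-sigmatropic shift of a boryl group around a cyclopentadiene ring and so is the other.

The cyclopropyl member and the 4-pyridyl member share a five-membered carbon ring and a boron atom, B2, that bears two methyl groups. On the left-hand side of each reaction, B2 is bonded to C5, the saturated carbon of the ring, and the two double bonds of the ring are C6-C1 and C3-C4. The right-hand side has a new bond, B2-C6, and B2-C5 is lost, which makes C6 the saturated ring carbon. C5-C4 and C1-C3 rise to double bonds, and C6-C1 and C3-C4 drop to single bonds. The one group that is changed stands on C4: a cyclopropyl ring in the cyclopropyl member, a 4-pyridyl ring in the 4-pyridyl member. C4 is itself an atom whose ring bonds change, namely C5-C4 and C3-C4. On the left-hand side, C4 is directly bonded to C5, the carbon that carries boron, and the group stands next to that carbon. On the right-hand side, C5 stands between C4 and C6, the carbon that now carries boron. On neither side does the group stand on the boron-bearing carbon.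

The same structures, those optimised at B3LYP-D3(BJ)/def2-SVP, are used at both levels; what is compared throughout is the electronic reaction energy in the gas phase; reaction energies are ranked with their signs, the more negative being the lower, and not ranked at 1.0 kcal/mol or less apart; both reaction energies are defined alike: the difference between the reactant and the product, each at its lowest located minimum, with the left-hand side subtracted.

At B3LYP-D3(BJ)/def2-SVP, 1.1 kcal/mol is computed as the reaction energy of the cyclopropyl member, 2.7 kcal/mol as that of the 4-pyridyl member: the cyclopropyl member is lower in reaction energy by 1.6 kcal/mol.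

At B3LYP-D3(BJ)/def2-TZVP the cyclopropyl member shows a reaction energy of 0.8 kcal/mol, the 4-pyridyl member one of 2.5 kcal/mol; the two differ by 1.7 kcal/mol, with the cyclopropyl member the lower.

Subtracting the cyclopropyl member's reaction energy from the 4-pyridyl member's gives the energy of a formal exchange: the 4-pyridyl member's reaction forwards, the cyclopropyl member's backwards.

Putting B3LYP-D3(BJ)/def2-TZVP in place of B3LYP-D3(BJ)/def2-SVP shifts the cyclopropyl member's reaction energy by -0.3 kcal/mol and the 4-pyridyl member's by -0.2 kcal/mol; the difference between the two changes by 0.1 kcal/mol, from +1.6 kcal/mol to +1.7 kcal/mol.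

Within the class (71 counted pairs from 53 reactions), the median shift of a reaction energy is 0.3 kcal/mol in size, the median change of a difference 0.2 kcal/mol; eight in ten differences change by 0.6 kcal/mol or less; a lower member is named at B3LYP-D3(BJ)/def2-SVP in 49 pairs; at B3LYP-D3(BJ)/def2-TZVP that member stays lower in 46, gives way in none, and the call is too close in 3; this pair is part of that count.

On a further pair from this class, take the difference at B3LYP-D3(BJ)/def2-TZVP to be its value at B3LYP-D3(BJ)/def2-SVP: within 0.6 kcal/mol of that value eight times out of ten; the lower member stays the lower in 46 of 49 pairs that can be ranked; one reaction energy alone shifts by 0.3 kcal/mol in the median, more than the 0.2 kcal/mol of a difference but short of double; whether either level is right in itself, these counts do not say.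

Carried over unchanged, this pair's difference would be off by 0.1 kcal/mol, within the 0.6 kcal/mol allowed; at B3LYP-D3(BJ)/def2-SVP as at B3LYP-D3(BJ)/def2-TZVP, the lower reaction energy belongs to the cyclopropyl member.

How often such an estimate holds was counted on some computed cases of the class; for further cases it may hold less often.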